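`CCC[C:7](=[CH2:5])[CH2:6][O:2][C:4](OC)=[S:9]`

I begin with the ring of reacting atoms at the saddle point: S9, C4, O2, C6, C7 and C5, six atoms in a chair. I write the step down as drawn: `CCC[C:7](=[CH2:5])[CH2:6][O:2][C:4](OC)=[S:9]>>CCC[C:7]([CH2:5][S:9][C:4](OC)=[O:2])=[CH2:6]`. As drawn, from left to right, this step is a [3,3] rearrangement of an O-allylic thiono compound to the S-allylic thiolo compound, drawn as one step.

Now I read the drawing. In the reactant, C6 carries O2, S9 is doubly bonded to C4, and C5 is the methylene end of the double bond to C7. The propyl chain and the methoxy group stand outside the six atoms. I go round the ring bond by bond. O2-C6 breaks. S9-C5 forms. C4-O2 rises to a double bond. S9-C4 drops to a single bond. C7-C5 drops to a single bond. C6-C7 rises to a double bond. I commit to that and turn to the energy.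

The saddle point and the minima on both sides were optimised at B3LYP-D3(BJ)/def2-SVP. Every other level here is a single point on those geometries. The level is B3LYP-D3(BJ)/def2-SVP in the gas phase, the energies are given in electronic energy and a barrier is counted from the reactant at its lowest located minimum, unless something else is named. What does the step cost? How far does that number differ from level to level?

I keep the structures and change the level. I take B3LYP/6-31G(d) now. Set against B3LYP-D3(BJ)/def2-SVP, B3LYP/6-31G(d)//B3LYP-D3(BJ)/def2-SVP raises the barrier, counted from the reactant at its lowest located minimum, by 2.1 kcal/mol; both barriers are in electronic energy in the gas phase. My next level is PBE0-D3(BJ)/def2-SVP. Set against B3LYP-D3(BJ)/def2-SVP, PBE0-D3(BJ)/def2-SVP//B3LYP-D3(BJ)/def2-SVP raises the barrier, counted from the reactant at its lowest located minimum, by 3.6 kcal/mol; both barriers are in electronic energy in the gas phase.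

Those are the shifts. What are the barriers themselves? I start with the geometry's own level, and the step has to pass a 26.9 kcal/mol barrier in electronic energy above the reactant at its lowest located minimum at B3LYP-D3(BJ)/def2-SVP in the gas phase. The next entry in my notes is a 29.0 kcal/mol barrier in electronic energy above the reactant at its lowest located minimum at B3LYP/6-31G(d)//B3LYP-D3(BJ)/def2-SVP in the gas phase. The last one is a 30.5 kcal/mol barrier in electronic energy above the reactant at its lowest located minimum at PBE0-D3(BJ)/def2-SVP//B3LYP-D3(BJ)/def2-SVP in the gas phase.

One question is left. What lies between the two ends of the step? I keep the same order of levels. The two minima give a reaction energy that comes to -15.3 kcal/mol in electronic energy between the reactant and the product, each at its lowest located minimum at B3LYP-D3(BJ)/def2-SVP in the gas phase. I write down next a reaction energy that comes to -14.4 kcal/mol in electronic energy between the reactant and the product, each at its lowest located minimum at B3LYP/6-31G(d)//B3LYP-D3(BJ)/def2-SVP in the gas phase. I close with a reaction energy that comes to -15.2 kcal/mol in electronic energy between the reactant and the product, each at its lowest located minimum at PBE0-D3(BJ)/def2-SVP//B3LYP-D3(BJ)/def2-SVP in the gas phase.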